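Notes to self on this step: `O=[C:3]=[CH:7]C(F)(F)F.CC(C(C)C)=[C:5]=[O:1]>>C/C(C(C)C)=[C:5]1\[C@H:7](C(F)(F)F)[C:3](=O)[O:1]1`.

The forecaster thought of polarity at once, with a trifluoromethyl group on one ketene and two alkyl groups on the other. The step drawn here, read from left to right, is a [2+2] cycloaddition of two ketenes to a 4-alkylidene beta-lactone (the diketene type). Partner A is `O=[C:3]=[CH:7]C(F)(F)F`, which bears C3 and C7, and partner B is `CC(=[C:5]=[O:1])C(C)C`, which bears O1 and C5. Two bonds form, C7-C5 and C3-O1. The product as drawn holds a four-membered ring with a carbon-carbon double bond outside the ring.

The forecaster reasoned that the trifluoromethyl group would pull electron density from C7 and C3. That should make C3 a strongly electrophilic centre for O1 to approach readily. The same pull should make C7 a poorer nucleophile toward C5, and C5 would also be shielded by the alkyl groups. The forecaster concluded that C3-O1 would stand close to bonding distance at the transition state, and that C7-C5 would stay long. The forecaster judged the transition state central. The forecaster argued that the match between an electron-poor and an electron-rich ketene should ease the barrier. The forecaster expected the forming ring and the isopropyl group near C5 to push the other way.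

Now the calculation, starting with geometry. The optimised saddle point has C7-C5 measuring 2.04 Å at the transition state. The forecast of 2.30 Å for C7-C5 came out 0.26 Å too long. The second new bond appears with C3-O1 measuring 1.98 Å. The forecast of 1.95 Å for C3-O1 came out 0.03 Å too short, which counts as a hit. For scale, the path ends with C7-C5 measuring 1.51 Å at the product end of the path and C3-O1 measuring 1.38 Å.

Next, the electronic side of the same geometry. A note on terms: by bond order is meant the Wiberg bond order in the IAO basis, by charge the IAO charge, at B3LYP-D3(BJ)/def2-SVP. The saddle point carries a C7-C5 bond order of 0.39 at the transition state and a C3-O1 bond order of 0.29. The two drawn double bonds of the ketenes come in at a C7-C3 bond order of 1.30 and a C5-O1 bond order of 1.48. C7-C5 stands at 40% of its change in bond order, and C3-O1 stands at 28% of its change in bond order. On average the two forming bonds stand at 34% of their change in bond order. Alongside these goes a synchronicity of 0.83 at the transition state. As to where the saddle point sits on the path, the blind forecast that the transition state would be central does not hold: the saddle point is early. The path has a single stage.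

Charge comes next. Partner A has given up 0.13 e of charge at the transition state, and partner B has taken up 0.13 e of charge at the transition state. The atoms meeting in the carbon-oxygen bond start out with a charge of -0.31 e on O1 at the reactant end of the path and a charge of 0.47 e on C3. They then carry a charge of -0.42 e on O1 at the transition state and a charge of 0.52 e on C3. The two carbons of the other new bond start out with a charge of -0.42 e on C7 at the reactant end of the path and a charge of 0.39 e on C5. They then carry a charge of -0.36 e on C7 at the transition state and a charge of 0.32 e on C5.

Now the energies. The level is ωB97M-V/def2-TZVP//B3LYP-D3(BJ)/def2-SVP in the gas phase and the energies are given in electronic energy, unless something else is named; a barrier is counted from the complex of the two partners. Partner A has the HOMO of partner A at -7.6 eV at B3LYP-D3(BJ)/def2-SVP and the LUMO of partner A at -2.0 eV at B3LYP-D3(BJ)/def2-SVP. Partner B has the HOMO of partner B at -5.9 eV at B3LYP-D3(BJ)/def2-SVP and the LUMO of partner B at -0.8 eV at B3LYP-D3(BJ)/def2-SVP. The gap from the HOMO of partner A to the LUMO of partner B at B3LYP-D3(BJ)/def2-SVP, 6.9 eV, is larger than the gap from the HOMO of partner B to the LUMO of partner A at B3LYP-D3(BJ)/def2-SVP, 3.9 eV. Splitting the climb into its parts, the 15.2 kcal/mol of electronic energy to distort partner A, the 15.6 kcal/mol of electronic energy to distort partner B and the electronic interaction energy of -6.5 kcal/mol between them add up to the barrier of 24.3 kcal/mol in electronic energy above the separated molecules at B3LYP-D3(BJ)/def2-SVP in the gas phase. Between the two partners, the electronic distortion energy of partner A at B3LYP-D3(BJ)/def2-SVP in the gas phase, 15.2 kcal/mol, and that of partner B, 15.6 kcal/mol, are about the same. The step as a whole comes with a reaction energy in electronic energy between the minima at the two ends of the path at ωB97M-V/def2-TZVP//B3LYP-D3(BJ)/def2-SVP in the gas phase that comes to -27.2 kcal/mol. The climb itself comes out as a 31.2 kcal/mol barrier in electronic energy above the complex of the two partners at ωB97M-V/def2-TZVP//B3LYP-D3(BJ)/def2-SVP in the gas phase. The blind forecast of 24.0 kcal/mol for the barrier in electronic energy above the complex of the two partners at ωB97M-V/def2-TZVP//B3LYP-D3(BJ)/def2-SVP in the gas phase came out 7.2 kcal/mol too low.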